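The ring of atoms in which the bonds change has six members at the saddle point of this step: `F[C:4](=[CH2:5])[CH:3]=[O:2].C1C[CH:8]=[CH:1]1>>F[C:4]1=[CH:3][O:2][C@@H:8]2CC[C@@H:1]2[CH2:5]1`.

The step drawn here, read from left to right, is a hetero-Diels-Alder reaction of a heterodiene with an alkene.

What are the two molecules? The heterodiene `[CH2:5]=[C:4](F)[CH:3]=[O:2]` is an unsaturated aldehyde: O2 is double-bonded to C3, which bears a hydrogen, and C4 carries fluorine and is double-bonded to C5, a methylene end. The alkene `[CH:8]1=[CH:1]CC1` is cyclobutene, with its double bond between C1 and C8.

Which bonds change? C5-C1 forms and O2-C8 forms. C1-C8, C5-C4 and C3-O2 each drop to a single bond, and C4-C3 rises to a double bond.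

What is new in the product? The structure `F[C:4]1=[CH:3][O:2][C@@H:8]2CC[C@@H:1]2[CH2:5]1` has a six-membered ring containing oxygen, fused to the four-membered ring at C1-C8.

One level throughout, B3LYP-D3(BJ)/def2-SVP, gas phase, geometries and harmonic frequencies included; in this class two molecules meet at the saddle point; each barrier is taken from the separated molecules. A barrier with zero-point energy is the electronic barrier plus the change in the energy that vibrations retain at absolute zero. The electronic barrier of this step, 15.3 kcal/mol, becomes 17.1 kcal/mol with zero-point energy: the correction amounts to +1.8 kcal/mol. The class is counted over 153 steps: their median correction is +1.7 kcal/mol, and four in five of them fall between +1.4 kcal/mol and +2.0 kcal/mol; the step told here lies inside that range. An estimate for a further step of the class: its electronic barrier and 1.7 kcal/mol on top, give or take 0.3 kcal/mol; at least four counted steps in five bear that out. The rule's answer for this step is 17.0 kcal/mol, the calculated barrier 17.1 kcal/mol; they part by 0.1 kcal/mol: inside the margin. B3LYP-D3(BJ)/def2-SVP puts this step's electronic barrier too low: on the same geometries ωB97M-V/def2-TZVP gives 22.4 kcal/mol.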